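Which bonds have to be made and broken in `C[CH:1](O)[CH:9](C)[CH:4]1[O:7][CH2:6]1>>C[CH:1](O)/[CH:4]=[CH:9]\C.[O:7]=[CH2:6]`? C4-C1 forms, while C1-C9, C4-C6 and C4-O7 break; C4-C9 rises to a double bond and C6-O7 rises to a double bond. The reactant's three-membered ring of C4, O7 and C6 is gone on the product side, where the alkene `C/C=C\C(C)O` stands beside `C=O`. How high is the saddle point between these two ends? And how far does that number differ from level to level?

A sceptic asks something else ahead of any energy: where were the structures found? The saddle point and the minima on both sides were optimised at B3LYP-D3(BJ)/def2-SVP in the gas phase, and every other level here is a single point on those structures. What follows is electronic energy at B3LYP-D3(BJ)/def2-SVP in the gas phase wherever nothing else is named, with each barrier counted from the minimum at the reactant end of the path.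

What does the level of the optimisation say? The calculation places the saddle point at a 77.9 kcal/mol barrier in electronic energy above the minimum at the reactant end of the path at B3LYP-D3(BJ)/def2-SVP in the gas phase. And the two ends of the path? Here the result is a reaction energy in electronic energy between the minima at the two ends of the path at B3LYP-D3(BJ)/def2-SVP in the gas phase that comes to 3.0 kcal/mol.

What is left once the dispersion term is taken away? The same structures give a 78.6 kcal/mol barrier in electronic energy above the minimum at the reactant end of the path at B3LYP/def2-SVP//B3LYP-D3(BJ)/def2-SVP in the gas phase. For the ends of the path, that single point yields a reaction energy in electronic energy between the minima at the two ends of the path at B3LYP/def2-SVP//B3LYP-D3(BJ)/def2-SVP in the gas phase that comes to 1.7 kcal/mol. How much does the dispersion term itself do to the barrier? At B3LYP-D3(BJ)/def2-SVP, in electronic energy, the D3(BJ) dispersion term moves the barrier, counted from the minimum at the reactant end of the path, by 0.7 kcal/mol, which counts as about the same.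

Two more levels remain, each with a name of its own. What does M06-2X/def2-TZVP make of the saddle point? It comes out with an 83.3 kcal/mol barrier in electronic energy above the minimum at the reactant end of the path at M06-2X/def2-TZVP//B3LYP-D3(BJ)/def2-SVP in the gas phase. The ends of the path stand apart by a reaction energy in electronic energy between the minima at the two ends of the path at M06-2X/def2-TZVP//B3LYP-D3(BJ)/def2-SVP in the gas phase that comes to 10.1 kcal/mol. How large is the shift against the level of the optimisation? Going from B3LYP-D3(BJ)/def2-SVP to M06-2X/def2-TZVP//B3LYP-D3(BJ)/def2-SVP, in electronic energy in the gas phase, raises the barrier, counted from the minimum at the reactant end of the path, by 5.4 kcal/mol.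

What does ωB97M-V/def2-TZVP make of the same saddle point? Its single point on the saddle point and the reactant end gives an 81.1 kcal/mol barrier in electronic energy above the minimum at the reactant end of the path at ωB97M-V/def2-TZVP//B3LYP-D3(BJ)/def2-SVP in the gas phase. For the two ends, the calculation has a reaction energy in electronic energy between the minima at the two ends of the path at ωB97M-V/def2-TZVP//B3LYP-D3(BJ)/def2-SVP in the gas phase that comes to 7.2 kcal/mol. What remains to be known is the shift, and here it is plain: going from B3LYP-D3(BJ)/def2-SVP to ωB97M-V/def2-TZVP//B3LYP-D3(BJ)/def2-SVP, in electronic energy in the gas phase, raises the barrier, counted from the minimum at the reactant end of the path, by 3.2 kcal/mol.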